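You asked what this gold complex does in one step. Begin with what stays put on both sides: the pyridine ring with its chlorophenyl group, the methylene link from that ring to the ether oxygen, and the carbon with two methyl groups. The step looks like this: `[Au+:4]<-1(<-[P:1](C(C)C)(C(C)C)C(C)C)<-[CH:7]#[C:8]1C[NH:5][C:6](C(C)(OCc1[n:3]c(-c2ccc(cc2)Cl)ccc1)C)=[O:2]>>[Au:4](<-[P:1](C(C)C)(C(C)C)C(C)C)/[CH:7]=[C:8]1/[O:2][C:6](=[NH+:5]C1)C(OCc1cccc(-c2ccc(Cl)cc2)[n:3]1)(C)C`. What happens here is the attack of an amide oxygen on an alkyne bound to gold. The amide carbon C6 holds O2 and the carbon with the two methyl groups, and the amide nitrogen joins C6 to a methylene carbon on C8. The neural network potential OrbMol v2 produced the energies and geometries. Now read the drawing from the metal outward. In the starting complex Au4 carries triisopropylphosphine, and C7 and C8 sit side-on on the gold. By the drawing, C8-O2 forms, and Au4-C8 breaks. O2 ends up in a five-membered ring with C6, the nitrogen, the methylene carbon and C8, and the gold stays on C7 alone. C6-O2 drops from a double to a single bond, C7-C8 drops from a triple to a double bond, and C6 now carries a double bond to the nitrogen, which still holds H5. The whole carries one positive charge overall, and no counterion was included. What the drawing leaves open is the shape along the way. How far has O2 come at the top, and how far has the gold let go of C8? C8-O2 passes from 2.18 Å at the top to 1.47 Å at the finish. Au4-C8 passes from 2.33 Å at the outset to 2.67 Å at the top and to 2.99 Å at the finish. What does C7 do meanwhile? Au4-C7 goes from 2.25 Å through 2.13 Å at the top to 2.06 Å. At the top the angle Au4-C7-C8 comes to 101°; it is 78° at the outset and 123° at the finish. At the top the angle P1-Au4-C7 is 177°, at the finish 178°. Does the alkyne still look like an alkyne at the top? C7-C8 is 1.22 Å at the outset, 1.24 Å at the top and 1.31 Å at the finish. And the amide group? At the top O2-C6 is 1.23 Å; it is 1.22 Å at the outset and 1.30 Å at the finish. What about H5 on the amide nitrogen and N3 of the pyridine ring? The contact H5···N3 is 2.0 Å at the top, against 2.1 Å at the outset and 1.8 Å at the finish. OrbMol v2 was fitted to ωB97M-V/def2-TZVPD, and a small network taught at this level on like steps corrected the electronic energies. What does the step cost, then? The scale is gas-phase electronic energy, from the starting form. The step takes a climb of 9.1 kcal/mol to the saddle point. One starting conformer underlies the barrier. How does the finish stand against the outset? The second minimum sits 8.3 kcal/mol below the first.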